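What does the step `COC(=O)[C@H]1[C@@H](C(F)(F)F)[C@H:6]2[CH:1]=[CH:3][C@@H:4]1[C:9](=O)[O:7]2>>O=[C:9]=[O:7].COC(=O)[C@H]1[C@@H](C(F)(F)F)[CH:6]=[CH:1][CH:3]=[CH:4]1` do to its bonds, and what does the calculation give for it?

C4-C9 and C6-O7 are the two bonds that must break, and no pair of atoms that is unbonded on the left is joined on the right. The step drawn here, read from left to right, is a retro-Diels-Alder loss of carbon dioxide from the bicyclic adduct of a 2-pyrone and an alkene.

The reactant, `COC(=O)[C@H]1[C@@H](C(F)(F)F)[C@H:6]2[CH:1]=[CH:3][C@@H:4]1[C:9](=O)[O:7]2`, is a bicyclic lactone built on a six-membered carbocycle. A lactone bridge spans C4 and C6 across that carbocycle, with C9 bonded to C4 and O7 bonded to C6. Besides O7, C9 carries a carbonyl oxygen. The ring double bond of the reactant is C3-C1, with C3 bonded to C4 and C1 bonded to C6. C4 has four neighbours: C3, C9, one hydrogen and the ring carbon that bears the methyl ester group. C6 also has four: C1, O7, one hydrogen and the ring carbon that bears the trifluoromethyl group.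

One product, `O=[C:9]=[O:7]`, is carbon dioxide, made up of C9, O7 and the carbonyl oxygen of the lactone, and here O7-C9 rises to a double bond. The other product, `COC(=O)[C@@H]1[CH:4]=[CH:3][CH:1]=[CH:6][C@@H]1C(F)(F)F`, is a cyclohexadiene carrying the methyl ester group and the trifluoromethyl group on its two neighbouring saturated ring carbons. In this ring, C1-C6 rises to a double bond, C4-C3 rises to a double bond, and C3-C1 drops to a single bond. C4 and C6 are left with three neighbours each, one of them a hydrogen.

One set of geometries, optimised at B3LYP-D3(BJ)/def2-SVP, serves both levels; reaction energies are differences between the separate, relaxed molecules of the two sides; the comparison is of electronic energies in the gas phase. For this step the calculation gives a reaction energy of -10.2 kcal/mol at B3LYP/def2-SVP and of -4.0 kcal/mol at B3LYP-D3(BJ)/def2-SVP: a shift of +6.2 kcal/mol. Within the class, over 384 counted steps, the median shift is +6.2 kcal/mol, with eight of ten between +5.5 kcal/mol and +7.2 kcal/mol; among those counted, this step lies inside that span. On a further step of the class, add 6.2 kcal/mol to the value at B3LYP/def2-SVP, and the result estimates its reaction energy at B3LYP-D3(BJ)/def2-SVP, allowing 1.0 kcal/mol, as far as that span reaches from the median; that margin is on the change of level alone. Worked on this step, -10.2 kcal/mol plus 6.2 kcal/mol makes -4.0 kcal/mol: the value at B3LYP-D3(BJ)/def2-SVP, to the tenth.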